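Student: How do these two molecules become one ring, and where along the way is the top of the climb?

Tutor: Let us start with the bonds that have to be made and broken, and read them off the labels in the reaction: `Cl[C:3]#[N+:6][O-:8].CC(C)(C)[C:1]#[CH:7]>>CC(C)(C)[c:1]1[o:8][n:6][c:3](Cl)[cH:7]1`. C3-C7 forms and O8-C1 forms; no drawn bond breaks.

Take the partners in turn. One partner is `Cl[C:3]#[N+:6][O-:8]`: C3 carries the chlorine and is triple-bonded to N6, N6 bears the formal positive charge, and O8 bears the formal negative charge. The other partner is `CC(C)(C)[C:1]#[CH:7]`: C1 carries the tert-butyl group and is triple-bonded to C7, and C7 carries a hydrogen. The product is `CC(C)(C)[c:1]1[o:8][n:6][c:3](Cl)[cH:7]1`, a ring of five atoms, in the order O8, N6, C3, C7, C1. C3 keeps its chlorine there and C1 keeps its tert-butyl group. The atoms C3 and O8 are the two outer atoms of the chain C3, N6, O8, and they become joined to C7 and C1. The drawn triple bonds C3-N6 and C7-C1 both end up inside the ring, and N6-O8 stands in it as well.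

As drawn, from left to right, this step is a 1,3-dipolar cycloaddition of a nitrile oxide to an alkyne.

Two things stay open: where the top of the climb lies, and how the two new bonds share out the path. Before we walk along it, note that the level is B3LYP-D3(BJ)/def2-SVP in the gas phase, the energies are given in electronic energy and a barrier is counted from the complex of the two partners, unless something else is named. Note also that the charges are IAO charges and the bond orders are of Wiberg's kind, in the IAO basis.

Where does the transition state lie? The transition state is reached at 16% of the stretch of the path in which the bonds change.

How high does it stand? The climb comes out as a 10.6 kcal/mol barrier at B3LYP-D3(BJ)/def2-SVP in the gas phase, in electronic energy, above the complex of the two partners. Beside that figure stands a 13.5 kcal/mol barrier at ωB97M-V/def2-TZVP//B3LYP-D3(BJ)/def2-SVP in the gas phase, in electronic energy, above the complex of the two partners.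

How far have the two forming bonds come at the transition state? The two forming bonds have made 15% of their change in bond order at the transition state, on average: by that measure (under 40% early, over 60% late) it is early; where it lies on the way, in per cent of the stretch, is another measure.

Now look at C3-C7 and O8-C1 along the stretch. 26% of the way along the stretch of the path in which the bonds change, the electronic energy at B3LYP-D3(BJ)/def2-SVP in the gas phase lies 9.1 kcal/mol above the complex of the two partners; C3-C7 measures 2.09 Å (bond order 0.39), O8-C1 measures 2.52 Å (0.23).

Do C3-C7 and O8-C1 change together, or one after the other? Along the path O8-C1 lags behind C3-C7. C3-C7 reaches half of its change at 37% of the stretch of the path in which the bonds change, and O8-C1 reaches half of its change at 58% of that stretch. Along the path the bonds change in one stage.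

Return to C3-C7 and O8-C1 once more. 77% of the way along the stretch of the path in which the bonds change, the electronic energy at B3LYP-D3(BJ)/def2-SVP in the gas phase lies 43.6 kcal/mol below the complex of the two partners; C3-C7 measures 1.49 Å (bond order 1.09), O8-C1 measures 1.86 Å (0.78).

The point at 77% of that stretch is not the path's end: its energy stands 43.8 kcal/mol above the minimum at the product end of the path. The calculation gives a reaction energy of -87.4 kcal/mol at B3LYP-D3(BJ)/def2-SVP in the gas phase, in electronic energy, between the minima at the two ends of the path.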